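The forecaster's first thought comes from one look at this drawing, and I take the same look: `C(CCN1C(=O)/C(c2cc[cH:1][cH:6][c:7]12)=N/OC)CCCC(NO)=O.F[C:5](F)F>>C(CCCCN1C(=O)/C(=N/OC)C2=CC=[CH:1][C@H:6]([C:5](F)(F)F)[C:7]12)CC(NO)=O`. The forecaster thought of the trifluoromethyl radical as pyramidal, highly reactive and electrophilic.

In kind, the step is an addition of a small carbon radical to a ring carbon of a six-membered aromatic ring.

I read the drawing before going on. C5 is the radical carbon with its three fluorines. C6 is a ring carbon with one hydrogen, and it lies between C7 and C1. C7 carries the ring amide nitrogen, whose chain ends in the hydroxamic acid group. One bond forms, C6-C5, and no bond breaks as drawn. In the product C6 is tetrahedral, with its hydrogen and the trifluoromethyl group on it. C7 is drawn as the radical centre of the product.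

Now the forecast, step by step. The forecaster reasoned that addition at C6 would put spin on C7. It thought the nitrogen lone pair could help stabilise the spin there. It reasoned that the spin would also spread further along the ring. The forecaster judged the net polar effect to be small, with the nitrogen donating into the ring and the oxime and carbonyl groups withdrawing a little. The forecaster assumed that additions of this kind were strongly exothermic, with little enthalpic cost. A small electronic barrier was therefore expected. The forecaster reasoned that the main part of the free energy barrier should come from the entropy lost when two separated species combine. The forecaster concluded that so exothermic a step should have an early transition state, with the forming C6-C5 bond long.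

Now I turn to the calculation: gas-phase free energy (298 K, 1 atm, low modes after Grimme) is meant, measured from the isolated molecules.

A neural network potential named OrbMol v2 provided geometries and energies.

I commit to the height of the climb. The calculation arrives at a barrier that comes to 14.1 kcal/mol. The barrier comes from a single initial conformer.

The blind forecast of 11.5 kcal/mol for the barrier lay 2.6 kcal/mol too low.

For the energy of the whole step I note a reaction energy that comes to -9.9 kcal/mol between the separated, relaxed molecules of the two sides.

I move on to the ring around C6. I note a C7-C6 distance of 1.38 Å at the start of the path and C6-C1 at 1.39 Å at the start of the path. Then I note C7-C6 of length 1.40 Å at the transition state and C6-C1 at 1.42 Å in the transition state. Then come C7-C6 at 1.49 Å at the product end of the path and C6-C1 at 1.51 Å at the path's product end.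

That leaves the new bond itself. I write down C6-C5 at 1.54 Å at the end of the path. Beside it I set C6-C5 at 2.23 Å at the saddle point.

The guess of 2.25 Å for C6-C5 came out 0.02 Å too long. The potential was trained to match ωB97M-V/def2-TZVPD. One shift fitted to DFT on similar steps raised the energy of the separated reactants by four tenths of a kcal/mol.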